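What happens, bond by bond, when this aryl azide meets this alkene? That is a good thing to ask, and we can take it slowly, starting from the drawing.

Here is the reaction with its atoms labelled: `Fc1ccc([N:7]=[N+:8]=[N-:4])cc1.CO[CH:9]=[CH2:5]>>CO[C@@H:9]1[N:7](c2ccc(F)cc2)[N:8]=[N:4][CH2:5]1`. Look at the azide. N7 carries the fluorophenyl ring, with the fluorine para to N7. N7 is joined to N8, the central nitrogen, which has a formal plus charge, and N8 is joined to N4, the terminal nitrogen, which has a formal minus charge. Now look at the alkene. C9 carries the methoxy group through its oxygen, and C5 is a methylene end with no substituent.

Across the arrow, N7, the nitrogen with the ring, is bonded to C9, the carbon with the methoxy group. N4 is bonded to the methylene end, C5. So two bonds form, N7-C9 and N4-C5. C9-C5 drops to a single bond, and N7-N8 drops to a single bond as well. The product holds a ring of five atoms, three nitrogens and two carbons, with the fluorophenyl ring and the methoxy group on neighbouring ring atoms.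

The step drawn here, read from left to right, is a 1,3-dipolar cycloaddition of an azide to an alkene.

The bonds to watch are N7-C9 and N4-C5. What the drawing leaves open we will take as questions, one at a time, as we walk the path from the reactant end to the product end. For the numbers, unless the sentence names something else, read every energy as electronic energy at B3LYP-D3(BJ)/def2-SVP in the gas phase and every barrier as measured from the complex of the two partners. Also, charges are IAO charges and bond orders are Wiberg bond orders in the IAO basis.

Keep your eye on N7-C9 and N4-C5. The point at 2% of the stretch of the path in which the bonds change has an electronic energy at B3LYP-D3(BJ)/def2-SVP in the gas phase of 9.8 kcal/mol above the complex of the two partners, with 2.54 Å for N7-C9 (bond order 0.05), 2.60 Å for N4-C5 (0.06).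

How high is the transition state? The calculation gives a barrier that comes to 18.0 kcal/mol above the complex of the two partners, in electronic energy at B3LYP-D3(BJ)/def2-SVP in the gas phase. Beside it stands a barrier that comes to 23.1 kcal/mol above the complex of the two partners, in electronic energy at ωB97M-V/def2-TZVP//B3LYP-D3(BJ)/def2-SVP in the gas phase.

Where does the transition state lie on the way? The transition state is reached at 40% of the stretch of the path in which the bonds change.

How far have the forming bonds come there? At the transition state the two forming bonds stand, on average, at 34% of their change in bond order; under 40% counts as early and over 60% as late, so it is early; the per cent of the stretch measures something else, the place on the way.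

Which of N4-C5 and N7-C9 has come further at that saddle point? N4-C5 is further along than N7-C9 at the transition state.

And do the two bonds change together, or one after the other? Along the path N4-C5 changes before N7-C9. In numbers, N4-C5 reaches half of its change at 44% of the stretch of the path in which the bonds change, while N7-C9 reaches half of its change at 63% of that stretch. The path has a single stage.

Look at N7-C9 and N4-C5 once more. The point at 51% of the stretch of the path in which the bonds change has an electronic energy at B3LYP-D3(BJ)/def2-SVP in the gas phase of 16.4 kcal/mol above the complex of the two partners, with 2.17 Å for N7-C9 (bond order 0.35), 1.89 Å for N4-C5 (0.61).

The point at 51% of that stretch is not the path's end: its energy stands 39.5 kcal/mol above the minimum at the product end of the path. The step as a whole comes with a reaction energy of -23.1 kcal/mol between the minima at the two ends of the path, in electronic energy at B3LYP-D3(BJ)/def2-SVP in the gas phase.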